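Student: How much does the barrier of this ring closure move when the same structures are taken to other levels?

Tutor: Start with the structures as drawn. The reactant `C[c:2]1[c:4](N)o[cH:5][c:7]1N` is a five-membered ring of one oxygen and four carbons. C2 bears a methyl group, C4 and C7 each bear an amino group, and C5 carries the only ring hydrogen. The oxygen sits between C4 and C5, so these two carbons are the neighbours of the same atom and are not bonded to each other.

Now the product, `C[C:2]1=[C:7](N)[C@H:5]2O[C@:4]21N`. Here C4-C5 forms, and with the oxygen that already bridges them the two carbons close a small ring; the reacting atoms C4 and C5 at the saddle point form a ring of three atoms with the bridging oxygen. In the drawing, C4-C2 drops to a single bond, C7-C2 rises to a double bond, and C7-C5 drops to a single bond. What remains of the carbon frame is a four-membered ring, C2, C7, C5 and C4, with one double bond in it and the three-membered oxygen ring fused along one edge. The methyl group and the two amino groups stay where they were.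

That leaves the questions which the drawing cannot settle. How high is the climb to the saddle point? How high does the product lie above the reactant? And by how much does each answer move from one level to another?

A word on the convention before any energy: barriers are counted from the minimum at the reactant end of the path; unless something else is named they are given in electronic energy, in the gas phase, at B3LYP-D3(BJ)/def2-SVP.

For the climb, keeping the structures of the saddle point and of the minima on both sides as B3LYP-D3(BJ)/def2-SVP gave them, the barrier in electronic energy above the minimum at the reactant end of the path in the gas phase is 77.7 kcal/mol at B3LYP-D3(BJ)/def2-SVP, 76.6 kcal/mol at M06-2X/def2-TZVP and 76.0 kcal/mol at ωB97M-V/def2-TZVP.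

The reaction energies are a separate matter. At the geometry's own level the calculation gives a reaction energy of 62.1 kcal/mol in electronic energy between the minima at the two ends of the path at B3LYP-D3(BJ)/def2-SVP in the gas phase. Next comes a reaction energy of 58.1 kcal/mol in electronic energy between the minima at the two ends of the path at M06-2X/def2-TZVP//B3LYP-D3(BJ)/def2-SVP in the gas phase. The third calculation gives a reaction energy of 57.0 kcal/mol in electronic energy between the minima at the two ends of the path at ωB97M-V/def2-TZVP//B3LYP-D3(BJ)/def2-SVP in the gas phase.

Now to your question itself, taking the levels in the same order. For the climb to the saddle point, set against B3LYP-D3(BJ)/def2-SVP, M06-2X/def2-TZVP//B3LYP-D3(BJ)/def2-SVP lowers the barrier, counted from the minimum at the reactant end of the path, by 1.2 kcal/mol, both in electronic energy in the gas phase. Set against B3LYP-D3(BJ)/def2-SVP, ωB97M-V/def2-TZVP//B3LYP-D3(BJ)/def2-SVP lowers the barrier, counted from the minimum at the reactant end of the path, by 1.8 kcal/mol, both in electronic energy in the gas phase.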